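Study notes on one step, drawn as `c1ccc([N+:1](=[CH2:7])[O-:9])cc1.FC(F)(F)C(F)(F)[CH:8]=[CH2:6]>>FC(F)(F)C(F)(F)[C@H:8]1[O:9][N:1](c2ccccc2)[CH2:7][CH2:6]1`.

The forecaster thought of a three-atom dipole spanning C7, N1 and O9 that would add across the terminal alkene and close a five-membered ring in a single concerted event. The step drawn here, read from left to right, is a 1,3-dipolar cycloaddition of a nitrone to an alkene. Partner A is `[CH2:7]=[N+:1]([O-:9])c1ccccc1`, which bears N1, C7 and O9, and partner B is `[CH2:6]=[CH:8]C(F)(F)C(F)(F)F`, which bears C6 and C8.

Reading the drawing: C7-C6 and O9-C8 are the two new bonds. C7-N1 and C6-C8 each drop to a single bond. The pentafluoroethyl group stands on C8, the phenyl ring stands on N1, and C6 is the terminal methylene end. The finished ring runs O9, N1, C7, C6, C8.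

Next, the height of the barrier. The forecaster reasoned that the pentafluoroethyl group would withdraw electrons by induction and would not conjugate. It reasoned that this would lower the vacant orbital of the alkene. It judged that the nitrone would be a modest donor through its oxygen and a modest acceptor at C7. The forecaster expected a barrier in the ordinary range for nitrone additions onto mildly activated alkenes, somewhat lowered by the electron-poor alkene.

Then the two contacts. The forecaster expected an asynchronous transition state. It reasoned that C7-C6 would join the electrophilic nitrone carbon to the terminal carbon, where the vacant orbital of the alkene should be largest. It expected O9-C8 to be the longer contact of the two, since that bond would form at the carbon bearing the fluorinated group. It thought both bonds would still be long and the ring only partly pyramidalized at the saddle point. It concluded that the transition state would be central, neither early nor late.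

Now the calculation. Unless something else is named, barriers are counted from the complex of the two partners and given in electronic energy, in the gas phase, at ωB97M-V/def2-TZVP//B3LYP-D3(BJ)/def2-SVP. The path has a single stage. For the climb itself, the calculation gives a barrier that comes to 13.9 kcal/mol in electronic energy above the complex of the two partners at ωB97M-V/def2-TZVP//B3LYP-D3(BJ)/def2-SVP in the gas phase. The blind forecast of 17.0 kcal/mol for the barrier in electronic energy above the complex of the two partners at ωB97M-V/def2-TZVP//B3LYP-D3(BJ)/def2-SVP in the gas phase came out 3.1 kcal/mol too high. Across the whole step there is a -34.2 kcal/mol reaction energy in electronic energy between the minima at the two ends of the path at ωB97M-V/def2-TZVP//B3LYP-D3(BJ)/def2-SVP in the gas phase.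

What does getting into shape cost each partner? The electronic distortion energy of partner A at B3LYP-D3(BJ)/def2-SVP in the gas phase, 9.3 kcal/mol, and that of partner B, 10.2 kcal/mol, are about the same. Opposite that stands an electronic interaction energy of -18.3 kcal/mol between the two distorted partners at the transition state at B3LYP-D3(BJ)/def2-SVP in the gas phase.

Frontier orbitals next. Partner A has the HOMO of partner A at -6.2 eV at B3LYP-D3(BJ)/def2-SVP and the LUMO of partner A at -1.6 eV at B3LYP-D3(BJ)/def2-SVP. Partner B has the HOMO of partner B at -8.4 eV at B3LYP-D3(BJ)/def2-SVP and the LUMO of partner B at -1.0 eV at B3LYP-D3(BJ)/def2-SVP. The gap from the HOMO of partner A to the LUMO of partner B at B3LYP-D3(BJ)/def2-SVP, 5.1 eV, is smaller than the gap from the HOMO of partner B to the LUMO of partner A at B3LYP-D3(BJ)/def2-SVP, 6.9 eV.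

On to the geometry. The transition state is endo, and its reacting atoms form a ring of five atoms. It carries a single imaginary frequency of 326i cm-1. On the carbon side the optimised structure has C7-C6 at 2.15 Å at the transition state. The forecast of 2.18 Å for C7-C6 came out 0.03 Å too long, which counts as a hit. On the oxygen side the structure has O9-C8 at 2.28 Å. The forecast of 2.32 Å for O9-C8 came out 0.04 Å too long, which counts as a hit. For scale, the path closes with C7-C6 at 1.53 Å at the product end of the path and O9-C8 at 1.43 Å.

How far have the bonds come? By bond order is meant the Wiberg bond order in the IAO basis, by charge the IAO charge, at B3LYP-D3(BJ)/def2-SVP. The bond order of O9-C8 at the transition state, 0.26, is smaller than that of C7-C6, 0.39. The other three bonds on the move carry a bond order of 1.35 for C7-N1 at the transition state, a bond order of 1.55 for C6-C8 and a bond order of 1.25 for N1-O9. On charge, partner A has given up 0.05 e of charge at the transition state, and partner B has taken up 0.05 e of charge at the transition state. C7-C6 has made 40% of its change in bond order at the transition state, and O9-C8 has made 27% of its change in bond order. The two forming bonds have made 33% of their change in bond order on average, with a synchronicity of 0.81 at the transition state.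

On the look of the transition state, the blind forecast that the transition state would be central does not hold: the transition state is early.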